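`CCC[C:5]#[N+:3][CH-:6]/[C:9](C(F)(F)F)=[N:7]/C`

A propyl group sits on C5, a methyl group on N7 and a trifluoromethyl group on C9, the carbon next to N7, in the reaction as drawn: `CCC[C:5]#[N+:3][CH-:6]/[C:9](C(F)(F)F)=[N:7]/C>>CCC[c:5]1[n:3][cH:6][c:9](C(F)(F)F)[n:7]1C`. The step drawn here, read from left to right, is a ring closure of a C-imidoyl nitrile ylide to an imidazole.

The reactant is an open chain with two formal charges: N3 carries a plus charge, and C6, which bears one hydrogen, carries a minus charge. Along that chain C5 is triple-bonded to N3, N3 is bonded to C6, C6 to C9, and C9 is double-bonded to N7. The product is neutral as drawn, and it has a five-membered ring of three carbons and two nitrogens. C5-N7 forms as the one new bond, and it closes that ring. N7 then has three partners: C5, C9 and the methyl carbon. The triple bond between C5 and N3 is gone, and that pair is joined by a ring bond in the product. The double bond between C9 and N7 is gone too, and that pair is also joined by a ring bond. C6-C9, a single bond in the reactant, gains double-bond character in the ring.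

Each reaction energy is taken between the reactant and the product, each at its lowest located minimum; the comparison is of electronic energies in the gas phase; one set of geometries, optimised at B3LYP-D3(BJ)/def2-SVP, serves both levels. This step's reaction energy reads -61.6 kcal/mol at B3LYP-D3(BJ)/def2-SVP and -59.6 kcal/mol at B3LYP-D3(BJ)/def2-TZVP; the shift is +2.0 kcal/mol. Within the class, over 77 counted steps, the shift has a median of +2.9 kcal/mol, eight of ten from +2.5 kcal/mol to +3.7 kcal/mol; among those counted, this step lies under that span. For a further step in this class, the class's rule gives that step's reaction energy at B3LYP-D3(BJ)/def2-TZVP as the one at B3LYP-D3(BJ)/def2-SVP plus 2.9 kcal/mol, usually to within 0.8 kcal/mol, as far as that span reaches from the median; that margin is on the change of level alone. Applied to this step, the rule turns -61.6 kcal/mol into -58.7 kcal/mol (plus 2.9 kcal/mol); the calculation at B3LYP-D3(BJ)/def2-TZVP has -59.6 kcal/mol, 0.9 kcal/mol away, outside the margin; the rule aside, 2.0 kcal/mol separates the value at B3LYP-D3(BJ)/def2-SVP from the value at B3LYP-D3(BJ)/def2-TZVP.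

How often such an estimate holds was counted on some computed cases of the class; for further cases it may hold less often.

This step's reaction energy is better taken from ωB97M-V/def2-TZVP, which on the same geometries gives -69.8 kcal/mol.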